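Which bonds have to be broken and which made in `C[C@@H]1[C@H](c2ccccc2)[C@@H:1]2[CH:8]=[CH:4][C@H:6]1[C:5](=O)[O:2]2>>O=[C:5]=[O:2].C[C@@H]1[C@H](c2ccccc2)[CH:1]=[CH:8][CH:4]=[CH:6]1`?

The step drawn here, read from left to right, is a retro-Diels-Alder loss of carbon dioxide from the bicyclic adduct of a 2-pyrone and an alkene.

What is lost? Two bonds break, C6-C5 and C1-O2. C6-C5 ties a ring carbon to the carbonyl carbon of the ester bridge, and C1-O2 ties a second ring carbon to the ester oxygen.

What is new on the product side? No pair of atoms that stands apart in the adduct is bonded in the products. The new bonding lies between atoms that are already neighbours: C6-C4 rises to a double bond, C8-C1 rises to a double bond, O2-C5 rises to a double bond, and C4-C8 drops to a single bond.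

What are the molecules on the two sides? The adduct is a bicycle with eight ring atoms, in which three bridges of two atoms each span two bridgeheads: an alkene bridge, an ester bridge and a saturated bridge of two carbons. C1 and C6 are its bridgeheads. One product is carbon dioxide, with C5 at its centre and O2 as one of its oxygens. The other product is a ring of six carbons with two double bonds, joined by a single bond, and two neighbouring saturated carbons.

What sits at the reacting atoms? C1 bears one hydrogen and is bonded to the ring carbon that carries the phenyl group. C6 bears one hydrogen and is bonded to the ring carbon that carries the methyl group. C4 and C8 bear one hydrogen each. C5 carries the carbonyl oxygen.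

The comparison is of electronic energies in the gas phase; one set of geometries, optimised at B3LYP-D3(BJ)/def2-SVP, serves both levels; a reaction energy is the difference between the separate, relaxed molecules of the two sides.

From B3LYP-D3(BJ)/def2-SVP to B3LYP-D3(BJ)/def2-TZVP this step's reaction energy goes from -4.1 kcal/mol to -10.4 kcal/mol: a shift of -6.3 kcal/mol.

For this class (384 counted steps), the shift has its median at -6.7 kcal/mol; -7.5 kcal/mol to -6.2 kcal/mol holds eight of ten; this step, one of those counted, lies inside that span.

For a further step of this class, the reaction energy at B3LYP-D3(BJ)/def2-TZVP is estimated as the one at B3LYP-D3(BJ)/def2-SVP less 6.7 kcal/mol, give or take 0.8 kcal/mol, as far as that span reaches from the median; the margin is on the shift between the two levels alone, not on how accurate either level is.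

For this step the rule yields -4.1 kcal/mol less 6.7 kcal/mol, that is -10.8 kcal/mol, where B3LYP-D3(BJ)/def2-TZVP gives -10.4 kcal/mol, 0.4 kcal/mol away, inside the margin.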